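The bonds to be made and broken in this step can be read from its two structures: `c1ccc([C:8](=[O:7])[N-:2][N+:9]#[C:5]c2ccccn2)cc1>>c1ccc(-[c:8]2[o:7][c:5](-c3ccccn3)[n:9][n:2]2)cc1`. As drawn, from left to right, this step is a ring closure of an N-acyl nitrile imine to a 1,3,4-oxadiazole. C5-O7 is the bond that has to be made, and the drawing marks no bond between labelled atoms as broken outright. C8-O7, a double bond in the reactant, drops to a single bond. C5-N9 is drawn as a triple bond on the left; on the right it is a ring bond, and a double bond when the ring is written with localised bonds. In that same writing, N2-C8 rises to a double bond. The reactant is an open chain with the atoms O7, C8, N2, N9 and C5 in a row, O7 at one end and C5 at the other. It carries two formal charges: N2 is negative and N9 is positive. Carbon C8 bears a phenyl group and the carbonyl oxygen O7, and it is joined to N2. Carbon C5 is bonded to N9 and to a pyridine ring, through the ring carbon next to the pyridine nitrogen. The product has no formal charges. It contains a five-membered ring of one oxygen, two carbons and two nitrogens. In this ring, O7 is bonded to both C8 and C5, the nitrogens N2 and N9 are bonded to each other, N2 is bonded to C8, and N9 is bonded to C5. The comparison is of electronic energies in the gas phase; the two levels differ in how the energy is computed, not in the structures: the geometries are those of B3LYP-D3(BJ)/def2-SVP; reaction energies are differences between the reactant and the product, each at its lowest located minimum. For this step the calculation gives a reaction energy of -31.9 kcal/mol at B3LYP/def2-SVP and of -32.6 kcal/mol at B3LYP-D3(BJ)/def2-SVP; the shift is -0.7 kcal/mol. Over 134 counted steps of this class, the median shift is -0.9 kcal/mol and eight of ten fall between -1.0 kcal/mol and -0.5 kcal/mol; among those counted, this step lies inside that span. For a further step of this class, its reaction energy at B3LYP/def2-SVP less 0.9 kcal/mol stands for the one at B3LYP-D3(BJ)/def2-SVP, allowing 0.4 kcal/mol (how far that span reaches from its median); it is the shift's spread that the margin measures: how near either level comes to the true value is another matter. For this step the rule yields -31.9 kcal/mol less 0.9 kcal/mol, that is -32.8 kcal/mol, where B3LYP-D3(BJ)/def2-SVP gives -32.6 kcal/mol; the difference, 0.2 kcal/mol, is inside the margin. This step's reaction energy is better taken from ωB97M-V/def2-TZVP, which on the same geometries gives -41.8 kcal/mol.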